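Let me begin with what the forecaster had on the desk, and what it lacked. It had the two drawn structures, the list of bonds that change, and the question. The reactant `Nc1cnc[n:4][cH:3]1` was one drawing. The product `Nc1cnc[nH+:4][c-:3]1` was the other. It had no number from any calculation.

What do you read off the drawings yourself? There is a six-membered ring with two ring nitrogens and an amino group. C3 carries H3 in the reactant, and N4 is its neighbour in the ring. C3-H3 breaks and N4-H3 forms. The product is drawn with a positive formal charge on N4 and a negative one on C3. C3, N4 and H3 make a ring of three atoms at the saddle point.

Now the forecast. The forecaster reasoned that the charge-separated product would be much less stable than the neutral ring. It reasoned that the saddle point should carry the cost of breaking a strong bond from carbon to hydrogen while the new bond to nitrogen would be only partly made. It also held that the hydrogen could approach neither atom along its preferred direction in so small a ring. A very high barrier was therefore expected. What about the look of the saddle point? The forecaster argued that a step so costly in energy should have a late transition state. It expected C3-H3 to be substantially stretched and N4-H3 to be fairly short already, with the hydrogen expected closer to N4 than to C3.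

Turn to the calculation, geometry first. The calculation gives C3-H3 at 1.09 Å in the reactant as the data set optimised it and N4-H3 at 1.01 Å in the product as the data set optimised it. At the saddle point it gives 1.18 Å for N4-H3 and 1.33 Å for C3-H3 at the transition state.

How far has each bond come? A word on terms: by bond order is meant the Wiberg bond order in the IAO basis, by charge the IAO charge, at B3LYP-D3(BJ)/def2-SVP on the data set's geometries. The calculation gives an N4-H3 bond order of 0.44 at the transition state and a C3-H3 bond order of 0.41. On the shares of change: N4-H3 has made 49% of its change in bond order, and C3-H3 has made 57% of its change in bond order. On the average, the two forming and breaking bonds have made 53% of their change in bond order on average.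

And the charges? For the carbon the calculation gives -0.03 e on C3 in the reactant as the data set optimised it and -0.25 e on C3 at the transition state. For the hydrogen it gives 0.13 e on H3 in the reactant as the data set optimised it and 0.35 e on H3 at the transition state.

Now you need energies, and a convention for them: barriers are counted from the reactant as the data set optimised it; unless something else is named they are given in electronic energy, in the gas phase, at ωB97X-D3/def2-TZVP. The energies at ωB97X-D3/def2-TZVP are those of the data set of Grambow, Pattanaik and Green; the set checked that the motion of the imaginary mode fits the bonds that change and reports no path followed down from the saddle point; bond orders, charges and any energy named at B3LYP-D3(BJ)/def2-SVP are ours, on the data set's geometries. How high is the climb? The calculation gives a barrier of 86.0 kcal/mol in electronic energy at ωB97X-D3/def2-TZVP in the gas phase (above the reactant as the data set optimised it). Between the two sides it gives a reaction energy of 37.9 kcal/mol in electronic energy at ωB97X-D3/def2-TZVP in the gas phase (between the two sides as the data set optimised them). For the way back it gives a reverse barrier of 48.2 kcal/mol in electronic energy at ωB97X-D3/def2-TZVP in the gas phase (above the product as the data set optimised it).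

That leaves the verdicts, item by item. On the barrier: the blind forecast of 64.0 kcal/mol for the barrier in electronic energy at ωB97X-D3/def2-TZVP in the gas phase (above the reactant as the data set optimised it) came out 22.0 kcal/mol too low. On the forming bond: the blind forecast of 1.28 Å for N4-H3 at the transition state came out 0.10 Å too long, which counts as a hit. On the breaking bond: the forecast of 1.38 Å for C3-H3 came out 0.05 Å too long, which counts as a hit. On the character of the saddle point: the blind forecast that the transition state would be late does not hold: this is a central transition state.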